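`CC=[C:5]=[O:4].C[C:1](F)=[C:9]=O`

Two new bonds form here, C1-C5 and C9-O4. No bond breaks outright, yet two more bonds change in the drawn structures: C1-C9 drops to a single bond, and C5-O4 drops to a single bond. The reaction as drawn is `CC=[C:5]=[O:4].C[C:1](F)=[C:9]=O>>C/C=[C:5]1/[O:4][C:9](=O)[C@:1]1(C)F`.

Read the two partners atom by atom. In the left-hand ketene, C5 is the central carbon, doubly bonded to O4 on one side and, on the other, to a carbon bearing a methyl group. In the right-hand ketene, C1 carries a methyl group and a fluorine and is doubly bonded to C9, and C9 carries the other oxygen. Of the two carbons that meet in C1-C5, only C1 carries fluorine. The two atoms that meet in C9-O4 are the central carbon of one ketene and the oxygen of the other.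

The drawn product holds a four-membered ring. Around that ring run C1, C5, O4 and C9, with C9 keeping its oxygen as a carbonyl group, C5 keeping its double bond to the carbon with the methyl group outside the ring, and C1 now a stereocentre bearing both the methyl group and the fluorine. The bonds that change are exactly the sides of that ring. As drawn, from left to right, this step is a [2+2] cycloaddition of two ketenes to a 4-alkylidene beta-lactone (the diketene type).

What stands at the atom pairs C1-C5 and C9-O4 near the start of the stretch in which these bonds change, and what is the energy there? The numbers need their convention. The level is B3LYP-D3(BJ)/def2-SVP in the gas phase and the energies are given in electronic energy, unless something else is named; a barrier is counted from the complex of the two partners. Charges are IAO charges and bond orders are Wiberg bond orders in the IAO basis. In the calculation, at 2% of the stretch of the path in which the bonds change the electronic energy at B3LYP-D3(BJ)/def2-SVP in the gas phase is 11.6 kcal/mol above the complex of the two partners, with C1-C5 at 2.46 Å (bond order 0.08), C9-O4 at 2.53 Å (0.03).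

Where on that stretch does the transition state lie? The transition state comes at 29% of the stretch of the path in which the bonds change, and judged by how far the bond changes have come, the transition state is early.

Which of the two new bonds has come further at that saddle point? C1-C5 is further along than C9-O4 at the transition state.

How high is the saddle point? Its height comes out as a barrier of 19.7 kcal/mol in electronic energy above the complex of the two partners at B3LYP-D3(BJ)/def2-SVP in the gas phase. Beside it stands a barrier of 20.5 kcal/mol in electronic energy above the complex of the two partners at ωB97M-V/def2-TZVP//B3LYP-D3(BJ)/def2-SVP in the gas phase.

Do C1-C5 and C9-O4 change together or one after the other? Along the path C9-O4 lags behind C1-C5. Placed on the path, C1-C5 is half changed at 35% of the stretch of the path in which the bonds change, and C9-O4 is half changed at 58% of that stretch.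

What do the two new bonds look like on the other side of the saddle point, and where does the energy stand there? The same two atom pairs are the ones to look at, along with the height against the complex. Next, at 74% of the stretch of the path in which the bonds change the electronic energy at B3LYP-D3(BJ)/def2-SVP in the gas phase is 10.3 kcal/mol below the complex of the two partners, with C1-C5 at 1.57 Å (bond order 0.88), C9-O4 at 1.62 Å (0.73). At 74% of that stretch the path is not yet at its end: the energy there lies 25.8 kcal/mol above the minimum at the product end of the path. The step as a whole has a reaction energy of -36.1 kcal/mol in electronic energy between the minima at the two ends of the path at B3LYP-D3(BJ)/def2-SVP in the gas phase.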